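`Cl[C:8]#[N+:5][O-:7].COC(=O)[C:9](C(F)(F)F)=[O:1]`

How does this reaction change when the chlorine on C8 is swapped for a bromine?

Start with what stays put. Both reactions use the same ketone partner, `COC(=O)C(=O)C(F)(F)F`, and in both the halogen-bearing molecule meets it in the same way. Here is the chloro reaction as drawn, with the reacting atoms labelled: `Cl[C:8]#[N+:5][O-:7].COC(=O)[C:9](C(F)(F)F)=[O:1]>>COC(=O)[C@:9]1(C(F)(F)F)[O:7][N:5]=[C:8](Cl)[O:1]1`. The bromo member starts from `[O-][N+]#CBr`, and everything else in the drawing is unchanged.

Read the drawing atom by atom. O7 reaches across to C9 and C8 reaches across to O1, so a ring of five atoms closes: C9, O7, N5, C8 and O1. Two new bonds appear: C8-O1 forms and O7-C9 forms. The carbonyl bond O1-C9 drops to a single bond, and C8-N5, drawn triple on the left, is drawn double on the right.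

Now the change itself. The halogen sits directly on C8, an atom that gains a bond in this step, and it stays on that atom in the product.

That leaves some open questions. How high is the barrier for each member? How far have the bonds come at the transition state, and what charge sits on C8 there? Where does each step end?

Let us fix the ground for the energies: what follows is electronic energy at ωB97M-V/def2-TZVP on geometries from B3LYP-D3(BJ)/def2-SVP in the gas phase wherever nothing else is named, with each barrier counted from the separated molecules. In the calculation, from the chloro member to the bromo member the barrier in electronic energy above the separated molecules at ωB97M-V/def2-TZVP//B3LYP-D3(BJ)/def2-SVP in the gas phase goes up by 1.6 kcal/mol, from 3.1 kcal/mol to 4.7 kcal/mol.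

Now to the transition states, with a second convention: by bond order is meant the Wiberg bond order in the IAO basis, by charge the IAO charge, at B3LYP-D3(BJ)/def2-SVP. The transition state is early in both members.

The swapped group sits on C8. The bond to look at now is C8-O1, with O7-C9 as its partner in the ring closure. Has C8-O1 come as far as O7-C9 in the chloro member? The calculation finds that at the transition state of the chloro member, O7-C9 and C8-O1 are about equally far along. Across the pair, the two members are about the same in the mean share of their change in bond order that the two forming bonds have made, the charge on O7, the charge on O1, the charge on C9 and the synchronicity, all at the transition state.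

Then the atom that carries the halogen, C8 itself: what charge does it hold at the transition state? The charge on C8 at the transition state of the bromo member, 0.02 e, is more negative than that at the transition state of the chloro member, 0.09 e.

Now the end of the step. The chloro member closes to `COC(=O)[C@]1(C(F)(F)F)ON=C(Cl)O1`, and the bromo member closes to `COC(=O)[C@]1(C(F)(F)F)ON=C(Br)O1`. For these two end points, the calculation has that the reaction energy in electronic energy between the separate, relaxed molecules of the two sides at ωB97M-V/def2-TZVP//B3LYP-D3(BJ)/def2-SVP in the gas phase for the bromo member, -46.8 kcal/mol, is higher than that for the chloro member, -50.1 kcal/mol.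

One last look at the two barriers: the barrier in electronic energy above the separated molecules at B3LYP-D3(BJ)/def2-SVP in the gas phase for the chloro member, 0.5 kcal/mol, is lower than that for the bromo member, 2.5 kcal/mol.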